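Groups first. The azide `CC(C)[N:9]=[N+:5]=[N-:6]` is isopropyl azide: N9 carries the isopropyl group, a carbon with one hydrogen and two methyl groups attached directly to that nitrogen. The azide chain runs N9, N5, N6. N5 in the middle has the formal positive charge, and N6 at the other end has the formal negative charge and carries no substituent. The alkene `C[C:2](C)=[CH2:3]` is isobutene: C2 carries two methyl groups, and C3 is a methylene end with two hydrogens. Each molecule therefore has one substituted reacting end and one unsubstituted reacting end.

Now the reaction as drawn, `CC(C)[N:9]=[N+:5]=[N-:6].C[C:2](C)=[CH2:3]>>CC(C)[N:9]1[N:5]=[N:6][CH2:3][C:2]1(C)C`. The ends of the azide chain add across the ends of the alkene in one step. N9-C2 forms and joins the nitrogen bearing the isopropyl group to the carbon bearing the two methyl groups. N6-C3 forms and joins the unsubstituted nitrogen to the methylene carbon. C2-C3 drops to a single bond, and N9-N5 drops to a single bond as well. Between N5 and N6, a double bond is drawn on both sides of the arrow, and the formal charges are gone from the product as drawn.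

The product `CC(C)[N:9]1[N:5]=[N:6][CH2:3][C:2]1(C)C` is a triazoline, a five-membered ring with three nitrogens in a row and two carbons in a row. The isopropyl group stays on N9, which is now a ring nitrogen with three single bonds. The two methyl groups stay on C2, a ring carbon with no hydrogen, directly next to N9. C3 is the ring methylene, lying between C2 and N6. N5 and N6 make up the double bond of the ring and carry no substituents.

As drawn, this reaction is a 1,3-dipolar cycloaddition of an azide to an alkene; a card of that class is counted over 47 such reactions that we have computed ourselves, each with a path that joins its two ends; all of them are computed here along the path that bonds the substituted carbon of the alkene to the substituted nitrogen of the azide, and pair an azide with a 1,1-disubstituted alkene. The level is ωB97M-V/def2-TZVP//B3LYP-D3(BJ)/def2-SVP in the gas phase, the energies are electronic, and a barrier counts from the separated molecules. Eight of ten barriers of the card lie between 16.1 kcal/mol and 21.1 kcal/mol; the median is 18.1 kcal/mol. As an estimate for a member left out, the median of the others has a mean absolute error of 2.1 kcal/mol; for 57% of the members it lies within two kcal/mol. The card's estimate for this reaction, made without it, comes to 18.1 kcal/mol. The calculation gives a barrier of 21.2 kcal/mol. Among the card's barriers this one lies at the upper edge of the span that holds eight of ten. The estimate missed by 3.1 kcal/mol, too low; that is larger than the card's mean error of 2.1 kcal/mol. At the saddle point, for N9-C2 eight of ten of the card's reactions have 2.15 Å to 2.27 Å, the card estimates 2.20 Å, and the calculation gives 2.19 Å; for N6-C3 eight of ten of the card's reactions have 1.99 Å to 2.12 Å, the card estimates 2.06 Å, and the calculation gives 2.12 Å. By how far its bonds have changed, this is an early transition state.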